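The bonds to be made and broken are read from the labelled reaction `C[C:3]1([N:9]=O)[CH2:4][CH:5]1N>>C/[C:3]([CH2:4][N:9]=O)=[CH:5]/N`. The steps of one class all share one pattern of changing bonds between the same elements; in this step a carbon-nitrogen bond forms, a carbon-carbon bond breaks, a carbon-nitrogen bond breaks and a carbon-carbon single bond becomes a double bond; the members are steps that start from one molecule, taken from two public data sets and computed anew. The class takes in which changing bonds share an atom and leaves out all else in a structure; in size the members go up to 10 non-hydrogen atoms. The bond to be made is C4-N9; the bonds to be broken are C5-C4 and C3-N9, and C3-C5 rises to a double bond. The reactant is a substituted cyclopropane, its three-membered carbon ring made up of C3, C4 and C5. C3 bears a methyl group and a nitroso group, attached through N9, and carries no hydrogen. C4 is the methylene carbon of the ring, with two hydrogens. C5 bears one hydrogen and an amino group. The two nitrogen substituents therefore stand on neighbouring ring carbons, C3 and C5. N9 is singly bonded to C3 and doubly bonded to its oxygen, and it stands two bonds away from C4, the atom it has to reach. At the saddle point the reacting atoms C3, N9, C4 and C5 form a ring of four atoms. The product is an open chain with no ring in it. The nitroso group now stands on C4, which also bears C3 and two hydrogens, and the new double bond joins C3, bearing the methyl group and C4, to C5, bearing the amino group and one hydrogen. One level throughout, B3LYP-D3(BJ)/def2-SVP, geometries and harmonic frequencies included; 298.15 K, an ideal gas at 1 atm; in this class one molecule passes through the saddle point; each barrier is taken from the minimum at the reactant end of the path. To the electronic barrier are added the changes in zero-point energy and thermal enthalpy and the entropy term, which is minus the temperature times the change in entropy. For this step the calculation gives 47.5 kcal/mol in electronic energy and 44.3 kcal/mol in free energy: its correction is -3.2 kcal/mol. One molecule keeps its translation and nearly all its rotation: the entropy term alone comes to -0.4 kcal/mol. In the 387 steps counted for this class the median correction is -1.9 kcal/mol, four in five from -3.4 kcal/mol to -0.8 kcal/mol; this step's correction lies inside that range. Taking 1.9 kcal/mol off the electronic barrier of each of these steps gave the one in free energy to within 1.5 kcal/mol in at least four cases in five: the margin to keep. Here: 47.5 kcal/mol less 1.9 kcal/mol leaves 45.6 kcal/mol, against 44.3 kcal/mol computed: 1.3 kcal/mol apart, inside the margin.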